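Which ring of five atoms carries the bond changes in `C[CH:1]=[N+:5]=[N-:4].C[C:8](C)=[CH2:7]>>C[C@H:1]1[N:5]=[N:4][C:8](C)(C)[CH2:7]1`, and what does each molecule bring to it?

As drawn, from left to right, this step is a 1,3-dipolar cycloaddition of a diazo compound to an alkene. The ring runs C1, C7, C8, N4, N5 and closes back on C1. Three of these atoms come from `C[CH:1]=[N+:5]=[N-:4]`: C1 carries a methyl group and a hydrogen, N5 has the formal positive charge, and the terminal N4 has the formal negative charge. The other two come from `C[C:8](C)=[CH2:7]`, whose double bond joins C7, a methylene end, to C8, which bears two methyl groups. On the product side stands one neutral molecule, `C[C@H:1]1[N:5]=[N:4][C:8](C)(C)[CH2:7]1`, a five-membered ring. Two bonds are new there. C1-C7 forms between the diazo carbon and the methylene end. N4-C8 forms between the terminal nitrogen and the carbon with the two methyl groups. C7-C8 drops to a single bond. C1-N5 drops to a single bond too. C1 is drawn as a stereocentre in the product.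

The class is one in which two molecules become one; the geometries, the harmonic frequencies and the energies all come from one level, B3LYP-D3(BJ)/def2-SVP in the gas phase; each reaction energy is the difference between the separate, relaxed molecules of the two sides: what the product side has, less what the reactant side has; each species counts as an ideal gas at 1 atm, 298.15 K. A correction of +18.4 kcal/mol leads from this step's reaction energy of -36.0 kcal/mol in electronic energy to -17.6 kcal/mol in free energy. Two molecules end as one, so free motion has turned into vibration: the entropy term alone comes to +14.9 kcal/mol; zero-point energy and thermal enthalpy make up the other +3.5 kcal/mol of the correction. For the 22,021 computed steps of whatever class in which two molecules become one, the largest with 28 non-hydrogen atoms, around a median of +18.1 kcal/mol, four in five of the corrections lie from +16.1 kcal/mol to +19.7 kcal/mol; without a class to go by, the estimate is the electronic reaction energy plus 18.1 kcal/mol, give or take 2.0 kcal/mol. That margin comes from the classes counted, most of them cycloadditions, and does not hold for every class: many steps that join two molecules add only about 15 kcal/mol. The 719 steps counted for this class have their median correction at +18.4 kcal/mol, and four in five of the corrections lie between +17.2 kcal/mol and +19.5 kcal/mol; the step told here stands inside that range. On a further step of the class the estimate of the reaction energy in free energy is its electronic reaction energy plus 18.4 kcal/mol, give or take 1.2 kcal/mol (how far that range reaches from its median); a margin here is on the correction alone, not on the reaction energy's own accuracy. On this step the coarser rule gives -17.9 kcal/mol against -17.6 kcal/mol computed: 0.3 kcal/mol apart, inside the coarser rule's margin of 2.0 kcal/mol. The class's rule on this step: -36.0 kcal/mol plus 18.4 kcal/mol gives -17.6 kcal/mol, which is the computed value to the tenth; the nearer estimate is the class's.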